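The first thing the forecaster thought of on seeing `N#C[C@H:1]([O:6][CH:5]=[CH2:8])[CH:2]=[CH2:9]>>N#C/[CH:1]=[CH:2]/[CH2:9][CH2:8][CH:5]=[O:6]` was the cyano group on C1. The step drawn here, read from left to right, is a Claisen-type [3,3]-sigmatropic rearrangement of an allyl vinyl or allyl aryl ether, sulfide or amine. In the reactant, C1 carries the cyano group and is joined through O6 to the vinyl carbons C5 and C8, and through C2 to the terminal carbon C9. The O6-C1 bond breaks and the C8-C9 bond forms. C5-O6 and C1-C2 each rise to a double bond, while C8-C5 and C2-C9 each drop to a single bond. The product is an open chain with an aldehyde at one end and the cyano group on the new double bond at the other. The path under discussion is the boat.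

The forecaster expected the boat arrangement to cost energy against the chair form and to leave both partial bonds somewhat stretched. Partial radical or anionic character should develop at C1 as the carbon-oxygen bond loosens, and the forecaster reasoned that the cyano group would delocalize it. That help should lower the barrier relative to an unsubstituted system. It should also push the transition state toward dissociative character, with the carbon-oxygen bond stretched and the new carbon-carbon bond still long. The forecaster judged the barrier from an estimate for the unsubstituted boat, reduced by the expected help of the cyano group. Conjugation of the cyano group with the new C1-C2 double bond should make the step strongly exothermic, and that should favour an early saddle point. The dissociative loosening would pull toward greater elongation. The forecaster concluded that these two influences would balance in a central transition state.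

What remains is the computed path. For its energies, here the level is ωB97M-V/def2-TZVP//B3LYP-D3(BJ)/def2-SVP in the gas phase, energies are told in free energy (low modes after Grimme, 1 atm) and a barrier is measured from the reactant at its lowest located minimum, save where something else is named. The climb to the saddle point comes out as a 33.2 kcal/mol barrier above the reactant at its lowest located minimum, in free energy (low modes after Grimme, 1 atm) at ωB97M-V/def2-TZVP//B3LYP-D3(BJ)/def2-SVP in the gas phase. The blind forecast of 31.0 kcal/mol for the barrier in free energy (low modes after Grimme, 1 atm) above the reactant at its lowest located minimum at ωB97M-V/def2-TZVP//B3LYP-D3(BJ)/def2-SVP in the gas phase lies 2.2 kcal/mol under the calculated value. Across the whole step the calculation arrives at a reaction energy that comes to -25.5 kcal/mol between the reactant and the product, each at its lowest located minimum, in free energy (low modes after Grimme, 1 atm) at ωB97M-V/def2-TZVP//B3LYP-D3(BJ)/def2-SVP in the gas phase.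

The saddle point itself has a single imaginary frequency of 365i cm-1. O6-C1 makes up 57% of the stretching of the two forming and breaking bonds in the imaginary mode, and C8-C9 makes up 43% of the stretching of the two forming and breaking bonds in the imaginary mode. Along the path the bonds change in one stage.

The bond that breaks begins from an O6-C1 distance of 1.42 Å at the reactant end of the path. At the saddle point the optimised structure shows an O6-C1 distance of 1.97 Å at the transition state. The forecast of 2.05 Å for O6-C1 is 0.08 Å longer than the calculated value and counts as a hit.

On the forming side, the product structure holds a C8-C9 distance of 1.54 Å at the product end of the path. The saddle-point geometry shows a C8-C9 distance of 2.56 Å at the transition state. The forecast of 2.35 Å for C8-C9 is 0.21 Å shorter than the calculated value.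

How far the bonds have come is a question of bond order, and by bond order is meant the Wiberg bond order in the IAO basis, by charge the IAO charge, at B3LYP-D3(BJ)/def2-SVP. For the two bonds drawn as forming and breaking, the saddle point carries a bond order of 0.23 for C8-C9 at the transition state and a bond order of 0.39 for O6-C1. The same geometry has a bond order of 1.56 for C8-C5 and a bond order of 1.62 for C2-C9. Alongside these stand a bond order of 1.39 for C5-O6 and a bond order of 1.31 for C1-C2. C8-C9 has made 23% of its change in bond order, and O6-C1 has made 59% of its change in bond order. The two forming and breaking bonds have made 41% of their change in bond order on average. The blind forecast that the transition state would be central holds: the saddle point is central.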